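The bonds to be made in `CN(C)C(=O)[N-:3]/[N+:2](C)=[N:4]/C.Br[C:5]#[CH:1]>>CN(C)C(=O)[N:3]1[N:2](C)[N:4](C)[CH:1]=[C:5]1Br` are N4-C1 and N3-C5, and the drawing has no bond to break. The step drawn here, read from left to right, is a 1,3-dipolar cycloaddition of an azimine to an alkyne. The left side holds two molecules. The azimine is an open chain of three nitrogen atoms, with N2 in the middle. N2 carries a formal positive charge and a methyl group, N3 carries a formal negative charge and the dimethylamide group, joined through its carbonyl carbon, and N4 carries a methyl group. N2 and N4 share a double bond, and N2 and N3 a single one. The alkyne is bromoacetylene: C5 bears the bromine, C1 bears a hydrogen, and the two share a triple bond. The right side holds one molecule, a ring of five atoms made up of three nitrogens and two carbons. It carries no formal charge. N4-C1 is a new bond that joins the methyl-bearing N4 to the hydrogen-bearing C1, and N3-C5 is a new bond that joins the nitrogen with the dimethylamide group to the carbon with the bromine. N4-N2 drops to a single bond. C1-C5 is a double bond on the product side, where the alkyne has a triple bond. Reaction energies are differences between the separate, relaxed molecules of the two sides; the comparison is of electronic energies in the gas phase; one set of geometries, optimised at B3LYP-D3(BJ)/def2-SVP, serves both levels. This step's reaction energy reads -62.6 kcal/mol at B3LYP-D3(BJ)/def2-SVP and -54.1 kcal/mol at B3LYP-D3(BJ)/def2-TZVP: the reaction energy shifts by +8.5 kcal/mol. In this class, with 413 steps counted, the median shift is +9.5 kcal/mol, with eight of ten between +7.8 kcal/mol and +11.4 kcal/mol; among those counted, this step lies inside that span. For a further step of this class, the estimate of the reaction energy at B3LYP-D3(BJ)/def2-TZVP is the value at B3LYP-D3(BJ)/def2-SVP plus 9.5 kcal/mol, usually to within 1.9 kcal/mol, that span's farthest reach from its median; that margin is on the change of level alone. For this step the rule yields -62.6 kcal/mol plus 9.5 kcal/mol, that is -53.1 kcal/mol, against -54.1 kcal/mol at B3LYP-D3(BJ)/def2-TZVP, a gap of 1.0 kcal/mol, inside the margin.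

How often such an estimate holds was counted on some computed cases of the class; for further cases it may hold less often.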